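In `C[N:9]=[N+:5]=[N-:1].CC(C)/[CH:2]=[CH:4]/C>>CC(C)[C@H:2]1[N:1]=[N:5][N:9](C)[C@@H:4]1C`, N9 carries a methyl group, N5 stands in the middle of the azide chain with a formal positive charge, and N1 is the unsubstituted end with a formal negative charge. On the other partner, C2 carries an isopropyl group, C4 carries a methyl group, and the two carbons are joined by a trans double bond. Across the arrow, N9 is bonded to C4 and N1 to C2, so the nitrogen with the methyl group meets the carbon with the methyl group, and the unsubstituted nitrogen meets the carbon with the isopropyl group. The new bonds are N9-C4 and N1-C2. C4-C2 drops to a single bond, and N9-N5 drops to a single bond. In the drawn product, N1 and N5 share a double bond.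

As drawn, from left to right, this step is a 1,3-dipolar cycloaddition of an azide to an alkene.

At the saddle point, the reacting atoms form a ring of five atoms. That saddle point and the minima on both sides were optimised at B3LYP-D3(BJ)/def2-SVP, and each other level named below is a single point on those structures. Two questions are open. What barrier does each level assign to this one saddle point? And how far does each value lie from the value at the level of the geometry?

The setting, unless another is named: electronic energy, B3LYP-D3(BJ)/def2-SVP, the gas phase, with a barrier measured from the separated molecules. For the structures as optimised, the calculation gives a barrier of 14.9 kcal/mol at B3LYP-D3(BJ)/def2-SVP in the gas phase, in electronic energy, above the separated molecules. Taking the levels one functional after another, the single points open with a barrier of 21.8 kcal/mol at B3LYP/6-31G(d)//B3LYP-D3(BJ)/def2-SVP in the gas phase, in electronic energy, above the separated molecules. Beside it stands a barrier of 14.1 kcal/mol at B3LYP-D3(BJ)/6-31G(d)//B3LYP-D3(BJ)/def2-SVP in the gas phase, in electronic energy, above the separated molecules. The third single point comes to a barrier of 15.1 kcal/mol at PBE0-D3(BJ)/def2-SVP//B3LYP-D3(BJ)/def2-SVP in the gas phase, in electronic energy, above the separated molecules. The last of the four yields a barrier of 20.1 kcal/mol at M06-2X/6-311+G(d,p)//B3LYP-D3(BJ)/def2-SVP in the gas phase, in electronic energy, above the separated molecules.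

Now the reaction energies, taken in the same sequence. The level of the geometry yields a -30.5 kcal/mol reaction energy at B3LYP-D3(BJ)/def2-SVP in the gas phase, in electronic energy, between the separate, relaxed molecules of the two sides. Among the single points, the calculation has a -24.2 kcal/mol reaction energy at B3LYP/6-31G(d)//B3LYP-D3(BJ)/def2-SVP in the gas phase, in electronic energy, between the separate, relaxed molecules of the two sides and a -31.8 kcal/mol reaction energy at B3LYP-D3(BJ)/6-31G(d)//B3LYP-D3(BJ)/def2-SVP in the gas phase, in electronic energy, between the separate, relaxed molecules of the two sides. The remaining two are a -38.1 kcal/mol reaction energy at PBE0-D3(BJ)/def2-SVP//B3LYP-D3(BJ)/def2-SVP in the gas phase, in electronic energy, between the separate, relaxed molecules of the two sides and a -34.6 kcal/mol reaction energy at M06-2X/6-311+G(d,p)//B3LYP-D3(BJ)/def2-SVP in the gas phase, in electronic energy, between the separate, relaxed molecules of the two sides.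

That leaves the second question, on the barriers, with the single points in the sequence used for them above. For the opening single point, with B3LYP-D3(BJ)/def2-SVP as the reference, B3LYP/6-31G(d)//B3LYP-D3(BJ)/def2-SVP gives a barrier, counted from the separated molecules, that is 6.9 kcal/mol higher, in electronic energy in the gas phase. For the second, with B3LYP-D3(BJ)/def2-SVP as the reference, B3LYP-D3(BJ)/6-31G(d)//B3LYP-D3(BJ)/def2-SVP moves the barrier, counted from the separated molecules, by no more than 0.8 kcal/mol, in electronic energy in the gas phase: the two values count as about the same. For the third, with B3LYP-D3(BJ)/def2-SVP as the reference, PBE0-D3(BJ)/def2-SVP//B3LYP-D3(BJ)/def2-SVP moves the barrier, counted from the separated molecules, by no more than 0.2 kcal/mol, in electronic energy in the gas phase: the two values count as about the same. For the fourth, with B3LYP-D3(BJ)/def2-SVP as the reference, M06-2X/6-311+G(d,p)//B3LYP-D3(BJ)/def2-SVP gives a barrier, counted from the separated molecules, that is 5.2 kcal/mol higher, in electronic energy in the gas phase.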